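Let us stand where the forecaster stood. It has the structures, the bonds that change, the level, the medium and the question in front of it, and it has no number of the calculation. So we begin with what is on the board: `CCC(=O)[N:5]=[S@:3](C)[C:1](C)(C)[CH3:2]>>CCC(=O)[NH:5][S:3]C.C[C:1](C)=[CH2:2]`.

The step drawn here, read from left to right, is a syn elimination of a sulfilimine over five centres, the nitrogen taking the beta hydrogen, giving an alkene and a sulfenamide.

We read the left side slowly. S3 carries a methyl group, N5 and C1. N5 carries the propanoyl group. C1 carries three methyl groups, and one of these is C2, which holds the hydrogen H2 that we follow. On the right stand the sulfenamide `CCC(=O)[NH:5][S:3]C` and the alkene `[CH2:2]=[C:1](C)C`. The drawings demand the following changes: H2-C2 breaks, C1-S3 breaks, a new bond H2-N5 forms, S3-N5 drops to a single bond, and C2-C1 rises to a double bond.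

Now the forecaster's reasoning, which starts from the groups around the reacting atoms. The forecaster reasoned that the heavy substitution at C1 would weaken C1-S3 and leave a well stabilised alkene, which should lower the barrier. The forecaster judged that the propanoyl group would make N5 a weaker internal base, and that this would raise the barrier somewhat. The forecaster argued that this nitrogen would still be more basic than the oxygen of a sulfoxide, so the barrier should sit below the sulfoxide value. The forecaster pictured a fairly synchronous transfer of H2 from C2 to N5. The forecaster guessed a length for H2-C2 and one for H2-N5 at the saddle point. Both bond changes should stand partway along, and the transition state should then lie centrally on the path.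

Let us put the calculation beside all that, taking the conventions before anything else. The setting, unless another is named: electronic energy, ωB97M-V/def2-TZVP//B3LYP-D3(BJ)/def2-SVP, the gas phase, with a barrier measured from the minimum at the reactant end of the path. By bond order is meant the Wiberg bond order in the IAO basis, by charge the IAO charge, at B3LYP-D3(BJ)/def2-SVP.

We take the height of the pass before we look at its shape. The calculation gives a 32.5 kcal/mol barrier at ωB97M-V/def2-TZVP//B3LYP-D3(BJ)/def2-SVP in the gas phase, in electronic energy, above the minimum at the reactant end of the path. The blind forecast of 26.0 kcal/mol for the barrier in electronic energy above the minimum at the reactant end of the path at ωB97M-V/def2-TZVP//B3LYP-D3(BJ)/def2-SVP in the gas phase was 6.5 kcal/mol too low. For the step as a whole, the same calculation has a -5.2 kcal/mol reaction energy at ωB97M-V/def2-TZVP//B3LYP-D3(BJ)/def2-SVP in the gas phase, in electronic energy, between the minima at the two ends of the path.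

Next we walk H2 across. The optimised structures have H2-C2 at 1.10 Å at the reactant end of the path and H2-C2 at 1.26 Å at the transition state. The forecast of 1.35 Å for H2-C2 was 0.09 Å too long, which counts as a hit. At the receiving atom, the sulfenamide carries H2-N5 at 1.02 Å at the product end of the path, and the saddle structure has H2-N5 at 1.46 Å at the transition state. The forecast of 1.30 Å for H2-N5 was 0.16 Å too short.

The remaining bond on our list of breaking bonds is the one to sulfur, with C1-S3 at 1.87 Å at the reactant end of the path and C1-S3 at 2.49 Å at the transition state. The four atoms from H2 to S3 span an angle H2-C2-C1-S3 of -9° at the transition state.

Lengths alone leave us comparing unlike bonds, so we turn to bond orders. The structure at the pass has a bond order of 0.33 for H2-N5 at the transition state, a bond order of 0.57 for H2-C2 and a bond order of 0.39 for C1-S3. Between the two carbons of the coming alkene we find a bond order of 1.29 for C2-C1. The charges on the two heteroatoms can be read beside their starting values: sulfur has a charge of 0.83 e on S3 at the reactant end of the path and a charge of 0.48 e on S3 at the transition state, and nitrogen has a charge of -0.69 e on N5 at the reactant end of the path and a charge of -0.56 e on N5 at the transition state.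

What remains on the board is how the changes run along the path. Along the path the bonds change in one stage. For the two bonds to the travelling hydrogen, along the path H2-C2 and H2-N5 change together. H2-N5 stands at 37% of its change in bond order at the transition state, and H2-C2 stands at 40% of its change in bond order. H2-C2 and H2-N5 are about equally far along at the transition state. Sulfur's bond to carbon gets a line of its own: C1-S3 stands at 56% of its change in bond order at the transition state. On average the three forming and breaking bonds stand at 44% of their change in bond order, and the calculation reports a synchronicity of 0.87 at the transition state. On where the pass lies along the path, the blind forecast that the transition state would be central holds: the transition state is central.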